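Which groups stand at the reacting atoms? In `C[C:4](C)=[CH:7][C:2](C(F)(F)F)=[O:8]` a trifluoromethyl group sits on C2, beside the carbonyl oxygen O8, and two methyl groups sit on C4, at the far end of the double bond to C7. In `CCS[CH:1]=[CH2:5]` an ethylthio group sits on C1, and C5 is a bare methylene end.

What do the two molecules make? The reaction as drawn is `C[C:4](C)=[CH:7][C:2](C(F)(F)F)=[O:8].CCS[CH:1]=[CH2:5]>>CCS[C@H:1]1[O:8][C:2](C(F)(F)F)=[CH:7][C:4](C)(C)[CH2:5]1`. C4-C5 and O8-C1 form, and a ring of six atoms closes. C2-O8 drops to a single bond, C7-C2 rises to a double bond, and C4-C7 and C5-C1 each drop to a single bond. As drawn, from left to right, this step is a hetero-Diels-Alder reaction of a heterodiene with an alkene.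

What might the structures promise before any energy is known? The forecaster reasoned that the trifluoromethyl group leaves C4 electrophilic. It thought that the sulfur lone pair would push density onto C5. That match was expected to lower the barrier, and the two methyl groups on C4 were expected to raise it again. For the overall balance, the forecaster reasoned that two pi bonds are traded for two single bonds and a ring. The strong carbonyl pi bond should temper the gain, and the trifluoromethyl group should reward the loss of the ketone. The new quaternary centre at C4 should take back part of the gain. The forecaster expected a clearly downhill reaction.

How high is the climb? One convention comes first: here the level is ωB97M-V/def2-TZVP//B3LYP-D3(BJ)/def2-SVP in the gas phase, energies are told in electronic energy and a barrier is measured from the separated molecules, save where something else is named. The transition state computed for this step is the exo one. The calculation finds an 18.0 kcal/mol barrier at ωB97M-V/def2-TZVP//B3LYP-D3(BJ)/def2-SVP in the gas phase, in electronic energy, above the separated molecules. For this height, the blind forecast of 16.0 kcal/mol for the barrier in electronic energy above the separated molecules at ωB97M-V/def2-TZVP//B3LYP-D3(BJ)/def2-SVP in the gas phase turned out 2.0 kcal/mol too low, which counts as a hit.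

From where is the climb counted? The two partners can first settle into a complex, a minimum of its own at the reactant end of the path. Counted from the complex of the two partners the barrier in electronic energy at B3LYP-D3(BJ)/def2-SVP in the gas phase is 9.9 kcal/mol higher than counted from the separated molecules. Keep basis-set superposition in mind: with a double-zeta basis, partners that sit close use each other's basis functions, so the complex and the saddle point both come out a few kcal/mol too low relative to the separated molecules.

That complex serves as a starting point under the opening convention too, and there the saddle point stands behind a 23.6 kcal/mol barrier at ωB97M-V/def2-TZVP//B3LYP-D3(BJ)/def2-SVP in the gas phase, in electronic energy, above the complex of the two partners.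

What does the choice of method do to the count from the separated molecules? Level after level on the same structures (the saddle point and the minima on both sides, from B3LYP-D3(BJ)/def2-SVP), the barrier in electronic energy above the separated molecules in the gas phase reads 10.8 kcal/mol at B3LYP-D3(BJ)/def2-SVP, 14.8 kcal/mol at B3LYP-D3(BJ)/def2-TZVP, 9.3 kcal/mol at PBE0-D3(BJ)/def2-SVP, 12.7 kcal/mol at PBE0-D3(BJ)/def2-TZVP and 18.0 kcal/mol at ωB97M-V/def2-TZVP. Taken one at a time against the geometry's own level, in electronic energy in the gas phase, the change from B3LYP-D3(BJ)/def2-SVP to B3LYP-D3(BJ)/def2-TZVP//B3LYP-D3(BJ)/def2-SVP raises the barrier, counted from the separated molecules, by 4.0 kcal/mol. Next, in electronic energy in the gas phase, the change from B3LYP-D3(BJ)/def2-SVP to PBE0-D3(BJ)/def2-SVP//B3LYP-D3(BJ)/def2-SVP lowers the barrier, counted from the separated molecules, by 1.5 kcal/mol. The third comparison runs the same way: in electronic energy in the gas phase, the change from B3LYP-D3(BJ)/def2-SVP to PBE0-D3(BJ)/def2-TZVP//B3LYP-D3(BJ)/def2-SVP raises the barrier, counted from the separated molecules, by 1.9 kcal/mol.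

What does a surrounding continuum do? At B3LYP-D3(BJ)/def2-SVP, in electronic energy, a conductor-like polarizable continuum model of acetonitrile in place of the gas phase raises the barrier, counted from the separated molecules, by 1.2 kcal/mol. In the same way, at B3LYP-D3(BJ)/def2-SVP, in electronic energy, the SMD (solvation model based on density) continuum model of acetonitrile in place of the gas phase raises the barrier, counted from the separated molecules, by 1.4 kcal/mol. At B3LYP-D3(BJ)/def2-SVP, in electronic energy, a conductor-like polarizable continuum model of toluene in place of the gas phase moves the barrier, counted from the separated molecules, by 0.7 kcal/mol: the two values count as about the same. At B3LYP-D3(BJ)/def2-SVP, in electronic energy, the SMD (solvation model based on density) continuum model of toluene in place of the gas phase raises the barrier, counted from the separated molecules, by 1.4 kcal/mol.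

Where does the step lead? The path ends with a reaction energy of -24.7 kcal/mol at ωB97M-V/def2-TZVP//B3LYP-D3(BJ)/def2-SVP in the gas phase, in electronic energy, between the minima at the two ends of the path. The geometry's own level has a reaction energy of -20.6 kcal/mol at B3LYP-D3(BJ)/def2-SVP in the gas phase, in electronic energy, between the minima at the two ends of the path. The step also shows a reaction energy of -30.3 kcal/mol at ωB97M-V/def2-TZVP//B3LYP-D3(BJ)/def2-SVP in the gas phase, in electronic energy, between the separate, relaxed molecules of the two sides. The blind forecast of -24.0 kcal/mol for the reaction energy in electronic energy between the separate, relaxed molecules of the two sides at ωB97M-V/def2-TZVP//B3LYP-D3(BJ)/def2-SVP in the gas phase turned out 6.3 kcal/mol too high.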